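`C=C[C:5]#[N+:3][O-:2].CC[C:4]#[C:6]C`

Five reacting atoms, C5, N3, O2, C4 and C6, form the ring at the transition state of `C=C[C:5]#[N+:3][O-:2].CC[C:4]#[C:6]C>>C=C[c:5]1[n:3][o:2][c:4](CC)[c:6]1C`. The step drawn here, read from left to right, is a 1,3-dipolar cycloaddition of a nitrile oxide to an alkyne. On the left, C5 carries the vinyl group and is joined to N3 by a triple bond; N3 bears a formal positive charge, and O2, bonded to N3, a formal negative one. The partner holds C4, with its ethyl group, and C6, with its methyl group, joined by a triple bond. Two bonds form, C5-C6 and O2-C4, and these close a ring of five atoms. The ethyl group ends on the ring carbon bonded to oxygen, and the methyl group on the neighbouring ring carbon.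

How high is the barrier to this step, and what does that figure depend on? Does it stay put from one kind of energy to the next, from one level of theory to another, and from one medium to another? And where does the step lead?

What follows is electronic energy at ωB97M-V/def2-TZVP on geometries from B3LYP-D3(BJ)/def2-SVP in the gas phase, with each barrier counted from the separated molecules, wherever nothing else is named. The calculation assigns this step a barrier of 17.9 kcal/mol in electronic energy above the separated molecules at ωB97M-V/def2-TZVP//B3LYP-D3(BJ)/def2-SVP in the gas phase.

Zero-point energy is the vibrational energy that a molecule retains even in its lowest quantum state. Including this term, the step has a barrier of 18.8 kcal/mol in electronic energy with zero-point energy above the separated molecules at ωB97M-V/def2-TZVP//B3LYP-D3(BJ)/def2-SVP in the gas phase. The next kind of energy is enthalpy, with a barrier of 18.2 kcal/mol in enthalpy above the separated molecules at ωB97M-V/def2-TZVP//B3LYP-D3(BJ)/def2-SVP in the gas phase. Free energy then gives a barrier of 32.9 kcal/mol in free energy (harmonic, 1 atm) above the separated molecules at ωB97M-V/def2-TZVP//B3LYP-D3(BJ)/def2-SVP in the gas phase. A different treatment of the low modes gives a barrier of 32.5 kcal/mol in free energy (low modes after Grimme, 1 atm) above the separated molecules at ωB97M-V/def2-TZVP//B3LYP-D3(BJ)/def2-SVP in the gas phase. The other standard state comes with two values, a barrier of 31.0 kcal/mol in free energy (harmonic, 1 M) above the separated molecules at ωB97M-V/def2-TZVP//B3LYP-D3(BJ)/def2-SVP in the gas phase and a barrier of 30.6 kcal/mol in free energy (low modes after Grimme, 1 M) above the separated molecules at ωB97M-V/def2-TZVP//B3LYP-D3(BJ)/def2-SVP in the gas phase.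

What happens when the geometries stay and the level of theory changes? In the calculation, one set of structures, the saddle point and the minima on both sides as optimised at B3LYP-D3(BJ)/def2-SVP, gives a barrier in electronic energy above the separated molecules in the gas phase of 13.4 kcal/mol at B3LYP-D3(BJ)/def2-SVP, 18.1 kcal/mol at B3LYP/6-31G(d), 19.1 kcal/mol at M06-2X/6-311+G(d,p), 18.6 kcal/mol at ωB97X-D/6-311+G(d,p) and 17.9 kcal/mol at ωB97M-V/def2-TZVP. Taking the geometry's own level as the start, going from B3LYP-D3(BJ)/def2-SVP to B3LYP/6-31G(d)//B3LYP-D3(BJ)/def2-SVP, in electronic energy in the gas phase, raises the barrier, counted from the separated molecules, by 4.7 kcal/mol. Next, going from B3LYP-D3(BJ)/def2-SVP to M06-2X/6-311+G(d,p)//B3LYP-D3(BJ)/def2-SVP, in electronic energy in the gas phase, raises the barrier, counted from the separated molecules, by 5.7 kcal/mol. Likewise, going from B3LYP-D3(BJ)/def2-SVP to ωB97X-D/6-311+G(d,p)//B3LYP-D3(BJ)/def2-SVP, in electronic energy in the gas phase, raises the barrier, counted from the separated molecules, by 5.2 kcal/mol.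

Continuum models of a solvent come last, with three cases in the calculation. In the first, the barrier, counted from the separated molecules, rises by 1.9 kcal/mol on the way from the gas phase into a conductor-like polarizable continuum model of acetonitrile, at B3LYP-D3(BJ)/def2-SVP, in electronic energy. In the second, the barrier, counted from the separated molecules, rises by 2.4 kcal/mol on the way from the gas phase into the SMD (solvation model based on density) continuum model of acetonitrile, at B3LYP-D3(BJ)/def2-SVP, in electronic energy. In the third, the barrier, counted from the separated molecules, rises by 2.3 kcal/mol on the way from the gas phase into the SMD (solvation model based on density) continuum model of toluene, at B3LYP-D3(BJ)/def2-SVP, in electronic energy.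

The path shows a reaction energy of -76.1 kcal/mol in electronic energy between the minima at the two ends of the path at ωB97M-V/def2-TZVP//B3LYP-D3(BJ)/def2-SVP in the gas phase. It also shows a reaction energy of -70.5 kcal/mol in electronic energy between the minima at the two ends of the path at B3LYP-D3(BJ)/def2-SVP in the gas phase.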